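`C=[C:1](C)[CH2:5][NH:3][C:4](C)=O`

The forecaster thought first of a four-centre exchange among C1, C5, N3 and C4, and it reasoned that so small a ring of reacting atoms should make the exchange costly. The reaction in question is `C=[C:1](C)[CH2:5][NH:3][C:4](C)=O>>[NH:3]=[CH2:5].C=[C:1](C)[C:4](C)=O`. As drawn, the reactant `C=[C:1](C)[CH2:5][NH:3][C:4](C)=O` carries an acetyl group on N3 and a methylene carbon, C5, between N3 and the alkene carbon C1. In the products `[CH2:5]=[NH:3]` and `C=[C:1](C)[C:4](C)=O`, C4 is bonded to C1, and C5 stays with N3. Between the two drawings C4-C1 forms, C5-C1 breaks, N3-C4 breaks, and C5-N3 rises to a double bond.

The forecaster reasoned that C1 would keep its terminal double bond throughout, so that this pi system could not be lent to the changing bonds. It thought that the acyl group would have to shift with hardly any help from conjugation. The forecaster argued that donation of the nitrogen lone pair into the carbonyl group stabilises the amide, and that this stabilisation would be lost as N3-C4 lengthens. The two methyl groups were expected to perturb the step only mildly. The forecaster judged that an enone and a small imine in place of the amide would give no thermodynamic pull, so that the barrier should be high. For the geometry it expected C4-C1 and N3-C4 both to be partial and of comparable extent at the transition state, with the forming bond guessed somewhat longer than the breaking one. The forecaster concluded that balanced forming and breaking would place the transition state centrally.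

The RGD1 data set gives the saddle point and the energies: electronic energies at B3LYP-D3/TZVP in the gas phase, each side as the set optimised it, each molecule on its own. Ours, on the set's geometries, are the bond orders (Wiberg, IAO basis) and the IAO charges, at B3LYP-D3(BJ)/def2-SVP. The set assigned the saddle point to this reaction with a trained classifier, and it reports no path followed from it at a DFT level.

The geometry of the four-membered ring of reacting atoms comes before the energies. For the new carbon-carbon contact the optimised saddle point has a C4-C1 distance of 1.88 Å at the transition state; the forecast of 2.05 Å for C4-C1 was 0.17 Å too long. The amide bond appears there with an N3-C4 distance of 1.71 Å, and the forecast of 1.95 Å for N3-C4 was 0.24 Å too long. The third side of the ring is the bond between C1 and the methylene carbon: C4-C1 at the transition state, 1.88 Å, is shorter than C5-C1, 2.02 Å. The fourth side, which remains bonded in both drawings, shows a bond order of 1.34 for C5-N3 at the transition state.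

The bond orders say how much of each change is present in this one structure. On the acyl carbon's two bonds: C4-C1 stands at 52% of its change in bond order, and N3-C4 stands at 49% of its change in bond order. For the carbon-carbon bond that breaks, C5-C1 stands at 60% of its change in bond order. Averaged, the three forming and breaking bonds have made 54% of their change in bond order on average. On the position of the saddle point between the two sides, the blind forecast that the transition state would be central holds: the saddle point is central.

The energies come next. The exchange has a reaction energy that comes to 34.7 kcal/mol. Read in the other direction, the calculation finds a 63.2 kcal/mol reverse barrier above the separate products. In the forward direction the saddle point stands at a barrier of 97.9 kcal/mol above the reactant; the blind forecast of 68.0 kcal/mol for the barrier was 29.9 kcal/mol too low.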